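`[Pd+:6](<-[P:1](C(C)(C)C)(C(C)(C)C)C(C)(C)C)(<-[OH:4][B-:3](O)(O)[c:5]1sccc1)[c:2]1cccnc1OC1C(OC(C)(C=1c1ccc(S(=O)(C)=O)cc1)C)=O`

On both sides of this step Pd6 keeps the phosphine, the pyridine ring attached through C2, and the oxygen O4, and O4 stays attached to B3 as well. The ether group on the pyridine ring also passes through untouched: from the ring carbon between C2 and the ring nitrogen, an oxygen leads to a furanone ring with a lactone carbonyl, a pair of methyl groups on one ring carbon, and a para-methylsulfonylphenyl group. The step reads `[Pd+:6](<-[P:1](C(C)(C)C)(C(C)(C)C)C(C)(C)C)(<-[OH:4][B-:3](O)(O)[c:5]1sccc1)[c:2]1cccnc1OC1C(OC(C)(C=1c1ccc(S(=O)(C)=O)cc1)C)=O>>[Pd:6]([c:5]1sccc1)(<-[P:1](C(C)(C)C)(C(C)(C)C)C(C)(C)C)(<-[OH:4][B:3](O)O)[c:2]1c(OC2C(OC(C=2c2ccc(S(=O)(=O)C)cc2)(C)C)=O)nccc1`. The step is the transmetalation of an aryl boronate to palladium. On the left Pd6 carries a positive charge and B3 a negative one; B3 holds hydroxy groups, and the oxygen of one of them, O4, gives both electrons to the metal. On the right both charges are gone, and a neutral boric acid hangs on Pd6 through O4. The group that moves is the thiophene ring, attached through its carbon next to sulfur. C5 leaves B3 for Pd6. The phosphine is tri-tert-butylphosphine, bound through P1. The energies and coordinates are those of the neural network potential OrbMol v2. The drawing leaves the geometry along the path open. Does C5 reach Pd6 before it parts from B3? At the start C5 is bound to B3 and already reaches the fourth site on Pd6. How far does the new bond run at each point? Pd6-C5 is 2.37 Å before the step, 2.15 Å in the transition state and 2.03 Å after the step. And the old one? C5-B3 is 1.65 Å before the step and 2.00 Å in the transition structure. Does the bond to the pyridine ring answer to the shift? Before the step Pd6-C2 is 1.96 Å, at the saddle point 1.97 Å, after the step 1.98 Å. What happens to the link between boron and oxygen as the boric acid takes form? B3-O4 measures 1.45 Å at the saddle, against 1.53 Å before the step and 1.39 Å after the step. Does O4 hold its place on Pd6? Pd6-O4 is 2.17 Å before the step and 2.21 Å at the saddle. The potential was trained to match ωB97M-V in def2-TZVPD. How wide does the ring of Pd6, O4, B3 and C5 stand at the metal? At the transition state the angle C5-Pd6-O4 comes to 77°; it is 67° before the step and 80° after the step. Which groups face each other across Pd6? At the saddle point C5 stands opposite P1, and O4 opposite C2. What does the crossing cost, and where does the step end? Barriers start from the starting minimum, as gas-phase electronic energy, unless noted. The path crosses a 10.8 kcal/mol barrier in electronic energy. The path started from one initial conformer. The same crossing carries a barrier of 9.8 kcal/mol in free energy at 298 K, Grimme's treatment of low modes. The end lies at -0.3 kcal/mol in electronic energy against the start, which counts as level. The free energy of the step at 298 K comes to -2.2 kcal/mol. The other steps of the cycle were left out.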